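Student: In `COc1cccc([C:7]#[N+:6][CH-:1]/[CH:8]=[CH:3]/C)c1>>COc1cccc([C:7]2=[N:6][CH:1]=[CH:8][C@@H:3]2C)c1`, what happens to this chain, and how high is the climb?

Tutor: Let us take it slowly and begin with the drawing, atom by atom. On the left, C7 carries a benzene ring, and that ring has a methoxy group in the meta position relative to C7. C7 is joined to N6 by a triple bond, and N6 bears a formal positive charge. Next to N6 stands C1, a carbon with one hydrogen and a formal negative charge. C1 is joined by a single bond to C8, C8 by a double bond to C3, and C3 carries one hydrogen and a methyl group. So the chain runs C7, N6, C1, C8, C3, with the benzene ring at one end and the methyl group at the other.

Now the right-hand side. C7 and C3 are joined, so the chain has closed to a five-membered ring holding one nitrogen, and the formal charges are gone. C7-C3 is the one bond that forms. C7-N6 drops to a double bond, C1-C8 rises to a double bond, and C8-C3 drops to a single bond. C3 keeps its methyl group and its hydrogen, and C7 keeps the benzene ring.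

The step drawn here, read from left to right, is a 1,5-electrocyclisation of a C-vinyl nitrile ylide.

So much for the drawing. The rest comes from the calculation, and two conventions come with it. What follows is electronic energy at B3LYP-D3(BJ)/def2-SVP in the gas phase, with each barrier counted from the minimum at the reactant end of the path, wherever nothing else is named. Also, the bond orders are of Wiberg's kind, in the IAO basis and the charges are IAO charges. Along the path the bonds change in one stage.

How high is the barrier? The climb comes to a barrier of 11.4 kcal/mol in electronic energy above the minimum at the reactant end of the path at B3LYP-D3(BJ)/def2-SVP in the gas phase. Beside it stands a barrier of 8.9 kcal/mol in electronic energy above the minimum at the reactant end of the path at ωB97M-V/def2-TZVP//B3LYP-D3(BJ)/def2-SVP in the gas phase.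

Where does the transition state lie? The transition state is reached at 33% of the stretch of the path in which the bonds change.

Is that transition state early or late? Early or late is judged here by the bond order: the forming bond has come 25% of its way at the transition state (early under 40%, late over 60%), which makes it early; the place on the way, in per cent of the stretch, is a second measure.

And the distance between C7 and C3 at the top of the climb? The point at 33% of the stretch of the path in which the bonds change has an electronic energy at B3LYP-D3(BJ)/def2-SVP in the gas phase of 11.4 kcal/mol above the minimum at the reactant end of the path, with 2.44 Å for C7-C3 (bond order 0.31).

How far along the stretch is C7-C3 at the midpoint of its change? C7-C3 has made half of its change by 51% of the stretch of the path in which the bonds change.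

Keep your eye on C7-C3 for the next stop. The point at 99% of the stretch of the path in which the bonds change has an electronic energy at B3LYP-D3(BJ)/def2-SVP in the gas phase of 17.9 kcal/mol below the minimum at the reactant end of the path, with 1.65 Å for C7-C3 (bond order 0.94).

The path goes on beyond the point at 99% of that stretch: the energy there is still 22.2 kcal/mol above the minimum at the product end of the path. The step has a reaction energy that comes to -40.1 kcal/mol in electronic energy between the minima at the two ends of the path at B3LYP-D3(BJ)/def2-SVP in the gas phase. B3LYP-D3(BJ)/def2-SVP puts this step's reaction energy too high: on the same geometries ωB97M-V/def2-TZVP gives -49.1 kcal/mol.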